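`CC(=O)O/[CH:8]=[CH:5]/[CH:6]=[CH:7]/C.FC(F)(F)[CH:2]=[O:4]`

I begin with the ring of six atoms in which the bonds change: C8, C5, C6, C7, C2 and O4. I write the reaction down as drawn: `CC(=O)O/[CH:8]=[CH:5]/[CH:6]=[CH:7]/C.FC(F)(F)[CH:2]=[O:4]>>CC(=O)O[C@@H:8]1[CH:5]=[CH:6][C@H:7](C)[C@H:2](C(F)(F)F)[O:4]1`. As drawn, from left to right, this step is a hetero-Diels-Alder reaction of a diene with a heterodienophile.

Now I read the structures. C8 carries the acetoxy group, C7 carries a methyl group, and C2 carries the trifluoromethyl group. Two bonds form, C7-C2 and C8-O4. C2-O4 drops to a single bond. C5-C8 drops to a single bond, and so does C7-C6. C6-C5 rises to a double bond. The transition state is endo, with the trifluoromethyl group as the reference group.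

That settles the drawing, and questions remain. How high is the saddle point? From which starting point do I count it? What becomes of the number when I change the level on the same geometries? Where does the step end?

I fix my terms before any number: the level is ωB97M-V/def2-TZVP//B3LYP-D3(BJ)/def2-SVP in the gas phase, the energies are given in electronic energy and a barrier is counted from the separated molecules, unless something else is named. The calculation gives a 12.6 kcal/mol barrier in electronic energy above the separated molecules at ωB97M-V/def2-TZVP//B3LYP-D3(BJ)/def2-SVP in the gas phase.

That count starts from the two molecules apart. The partners also form a complex, and that minimum is a starting point of its own. I move my zero there and get a 14.0 kcal/mol barrier in electronic energy above the complex of the two partners at ωB97M-V/def2-TZVP//B3LYP-D3(BJ)/def2-SVP in the gas phase.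

Now I look at the two zeros on the level of the geometry itself. Counted from the complex of the two partners the barrier in electronic energy at B3LYP-D3(BJ)/def2-SVP in the gas phase is 4.5 kcal/mol higher than counted from the separated molecules. Keep basis-set superposition in mind: with a double-zeta basis, partners that sit close use each other's basis functions, so the complex and the saddle point both come out a few kcal/mol too low relative to the separated molecules.

I hold the geometries still and swap the level. On the geometries optimised at B3LYP-D3(BJ)/def2-SVP, the saddle point's and those of the minima on both sides, the barrier in electronic energy above the separated molecules in the gas phase comes to 6.9 kcal/mol at B3LYP-D3(BJ)/def2-SVP, 9.1 kcal/mol at M06-2X/6-31G(d), 13.0 kcal/mol at M06-2X/def2-TZVP, 10.1 kcal/mol at ωB97X-D/def2-SVP and 12.6 kcal/mol at ωB97M-V/def2-TZVP.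

I take the shifts against the geometry's own level one by one. First, in electronic energy in the gas phase, the change from B3LYP-D3(BJ)/def2-SVP to M06-2X/6-31G(d)//B3LYP-D3(BJ)/def2-SVP raises the barrier, counted from the separated molecules, by 2.2 kcal/mol. Next, in electronic energy in the gas phase, the change from B3LYP-D3(BJ)/def2-SVP to ωB97X-D/def2-SVP//B3LYP-D3(BJ)/def2-SVP raises the barrier, counted from the separated molecules, by 3.2 kcal/mol. Last, in electronic energy in the gas phase, the change from B3LYP-D3(BJ)/def2-SVP to M06-2X/def2-TZVP//B3LYP-D3(BJ)/def2-SVP raises the barrier, counted from the separated molecules, by 6.1 kcal/mol.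

Where does the step lead? It leads to `CC(=O)O[C@@H]1C=C[C@H](C)[C@H](C(F)(F)F)O1`, a six-membered ring with one oxygen atom in it. The step has a reaction energy that comes to -31.3 kcal/mol in electronic energy between the minima at the two ends of the path at B3LYP-D3(BJ)/def2-SVP in the gas phase. The calculation finds a reaction energy that comes to -35.2 kcal/mol in electronic energy between the minima at the two ends of the path at ωB97M-V/def2-TZVP//B3LYP-D3(BJ)/def2-SVP in the gas phase.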